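Two molecules stand on the left of the drawing, the substrate and the phthalimide oxyl: `CO[C:3]1=[C:8](c2ccccc2)[C@@H:1](Cc2ccccc2)OC1=O.O=C1c2ccccc2C(=O)[N:5]1[O:2]>>CO[C:3]1=[C:8](c2ccccc2)[C:1](Cc2ccccc2)OC1=O.O=C1c2ccccc2C(=O)[N:5]1[OH:2]`

The substrate has a five-membered ring that holds an ester group and a carbon-carbon double bond. In that ring C3 bears a methoxy group and C8 bears a phenyl group. C1 bears a benzyl group, the ring oxygen and H1. The phthalimide oxyl has its radical oxygen O2 on N5, and N5 stands between two carbonyl groups. On the right C1 is a radical carbon without H1, and O2 bears the former H1. The C1-H1 bond breaks and the H1-O2 bond forms.

This is a hydrogen atom transfer to the phthalimide N-oxyl radical.

What could be read from this alone? The forecaster had the structures, the changing bonds, the method and the questions, and no number. The forecaster judged C1 a favourable site because it carries the ring oxygen, the benzyl group and the ring alkene. It reasoned, mistakenly, that the radical left on C1 would spread through C8 and C3 into the phenyl group; this allyl radical does spread to C3, but not onto its middle carbon C8 or into the phenyl group there. The forecaster expected an unusually weak carbon-hydrogen bond at C1 and a fairly strong new oxygen-hydrogen bond. The forecaster argued that the enol ether part would suit the electrophilic oxygen radical. It reasoned that planarisation would be only partly developed at the saddle point. The forecaster thought that loss of zero-point energy in the stretching mode would lower the barrier and that stiffening of soft modes would raise the free energy slightly. The forecaster concluded with one value for the barrier.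

What shape should the saddle point have? The forecaster expected it to be somewhat early, though hydrogen transfers between heavy atoms should remain fairly central. It expected C1-H1 to be stretched only moderately and H1-O2 to be long for an oxygen-hydrogen bond.

How large is the barrier? A neural network potential named OrbMol v2 supplied both energies and geometries. The potential aims to copy ωB97M-V/def2-TZVPD. Every electronic energy carries a correction from a small network taught on related steps at the potential's target DFT level. Of the energies below, energies are gas-phase free energy (298 K, 1 atm, low modes treated after Grimme), counted from the complex of both partners. This step has a barrier of 18.9 kcal/mol. The blind forecast of 10.0 kcal/mol for the barrier lies 8.9 kcal/mol under the calculated value. One conformer and arrangement of the partners was followed, and a lower one is not ruled out.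

What of the balance between the two sides? The step comes with an energy change of -8.4 kcal/mol from one end of the path to the other, the products staying together as one complex.

What happens in the ring? The calculation shows C8-C1 at 1.51 Å at the path's start, a C8-C1 distance of 1.47 Å at the saddle point and a C8-C1 distance of 1.37 Å in the path's last minimum. The drawn ring double bond has C3-C8 measuring 1.34 Å at the path's reactant end, a C3-C8 distance of 1.36 Å in the transition state and a C3-C8 distance of 1.41 Å at the product end of the path.

And in the oxyl? Its nitrogen-oxygen bond has an N5-O2 separation of 1.25 Å at the reactant end, an N5-O2 distance of 1.32 Å at the transition state and an N5-O2 distance of 1.36 Å at the product end of the path.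

Now the bond that breaks. The optimised structures have C1-H1 of length 1.09 Å at the path's reactant end and a C1-H1 distance of 1.29 Å at the saddle. The guess of 1.26 Å for C1-H1 is 0.03 Å shorter than the calculated value.

That leaves the bond that forms. The computed geometries have H1-O2 of length 0.98 Å in the path's last minimum and an H1-O2 distance of 1.28 Å in the transition structure. The guess of 1.29 Å for H1-O2 is 0.01 Å longer than the calculated value. The drawing leaves out a hydrogen bond from the former H1 to a carbonyl oxygen (two bonds from C3), present at the end. H1 lies close to an ester oxygen of the substrate at the transition state, probably because C1 itself bears the ring oxygen and not because of a hydrogen bond. The correction enters the electronic energy only, and the thermal terms are the potential's own.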